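Two bonds have to break in `COC(=O)[C:2]1=[CH:9][CH:1]=[C:6](C)[CH2:10][S:5](=O)(=O)[CH2:8]1>>COC(=O)[C:2](/[CH:9]=[CH:1]\[C:6](C)=[CH2:10])=[CH2:8].O=[S:5]=O`: C10-S5 and C8-S5, the two links that hold S5 in its ring. No bond forms between atoms that were unbonded. The ring as drawn has seven atoms, with the ester group on C2 and a methyl group on C6. What else has to change? The drawing answers that much. C10-C6 rises to a double bond, C1-C9 rises to a double bond and C2-C8 rises to a double bond. C6-C1 drops to a single bond and C9-C2 drops to a single bond. As drawn, from left to right, this step is a cheletropic loss of sulfur dioxide from a 2,7-dihydrothiepine 1,1-dioxide to a hexa-1,3,5-triene whose middle double bond is cis along the chain.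

The structures stop there, and three things remain to be known. How high is the saddle point on the way? From which structure is that height counted? And what becomes of the figure when the same geometries are taken to other levels of theory? A quoted barrier means little until these are settled, so the terms come before the number. The setting, unless another is named: electronic energy, ωB97M-V/def2-TZVP//B3LYP-D3(BJ)/def2-SVP, the gas phase; a barrier is measured from the reactant at its lowest located minimum.

On those terms the calculation arrives at a barrier of 38.0 kcal/mol above the reactant at its lowest located minimum, in electronic energy at ωB97M-V/def2-TZVP//B3LYP-D3(BJ)/def2-SVP in the gas phase.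

What of the starting point? The reactant is a single molecule, so the count has no separated partners to begin from. The path, though, has a minimum of its own at the reactant end, and a sceptic asks what the same saddle point looks like from there. Here the saddle point stands at a barrier of 37.8 kcal/mol above the minimum at the reactant end of the path, in electronic energy at ωB97M-V/def2-TZVP//B3LYP-D3(BJ)/def2-SVP in the gas phase.

Next, the level of theory, with every structure left as it was. Set side by side, the barrier in electronic energy above the reactant at its lowest located minimum in the gas phase, always with the saddle point and the minima on both sides as optimised at B3LYP-D3(BJ)/def2-SVP, comes to 21.6 kcal/mol at B3LYP-D3(BJ)/def2-SVP, 26.9 kcal/mol at B3LYP-D3(BJ)/def2-TZVP, 32.3 kcal/mol at ωB97X-D/6-311+G(d,p), 31.5 kcal/mol at ωB97X-D/def2-SVP and 38.0 kcal/mol at ωB97M-V/def2-TZVP.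

What does each replacement amount to, taken one at a time against the level that produced the geometries? The first comparison runs like this: going from B3LYP-D3(BJ)/def2-SVP to B3LYP-D3(BJ)/def2-TZVP//B3LYP-D3(BJ)/def2-SVP, in electronic energy in the gas phase, raises the barrier, counted from the reactant at its lowest located minimum, by 5.3 kcal/mol. The second is of the same kind: going from B3LYP-D3(BJ)/def2-SVP to ωB97X-D/def2-SVP//B3LYP-D3(BJ)/def2-SVP, in electronic energy in the gas phase, raises the barrier, counted from the reactant at its lowest located minimum, by 9.9 kcal/mol. In the third, going from B3LYP-D3(BJ)/def2-SVP to ωB97X-D/6-311+G(d,p)//B3LYP-D3(BJ)/def2-SVP, in electronic energy in the gas phase, raises the barrier, counted from the reactant at its lowest located minimum, by 10.7 kcal/mol.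

One question is left: where does the step lead, once sulfur dioxide and the open chain stand at the far end of the path?

The path shows a 13.1 kcal/mol reaction energy between the minima at the two ends of the path, in electronic energy at B3LYP-D3(BJ)/def2-SVP in the gas phase.

The calculation also shows a 22.8 kcal/mol reaction energy between the minima at the two ends of the path, in electronic energy at ωB97M-V/def2-TZVP//B3LYP-D3(BJ)/def2-SVP in the gas phase.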